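The forecaster could see the structures, the bonds that change, the level, the medium and what was asked. The numbers of the calculation stayed hidden from it. The drawn step is `[CH2:1]=[N+:6]=[N-:7].CCN=[C:2]=[S:8]>>CC/N=[C:2]1/[N:7]=[N:6][CH2:1][S:8]1`. Two bonds form, C1-S8 and N7-C2, and the product holds a ring of five atoms. S8-C2 drops to a single bond, and C1-N6 drops to a single bond as well.

The step drawn here, read from left to right, is a 1,3-dipolar cycloaddition of a diazo compound to an isothiocyanate. This way round at the carbon-sulfur double bond is computed here as a rival to the others; whether partners of these two kinds take it in an experiment is not said here. Partner A is `[CH2:1]=[N+:6]=[N-:7]`, which bears C1, N6 and N7, and partner B is `CCN=[C:2]=[S:8]`, which bears C2 and S8.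

How long should the two new contacts be at the saddle point? The forecaster reasoned that C2 would be strongly electrophilic between its nitrogen and its sulfur. It expected N7 to make the more advanced contact with that carbon. The forecaster thought the sulfur soft and highly polarizable. It assumed that a bond from sulfur to C1 would be intrinsically long. It expected the C1-S8 contact to stay considerably longer and less developed.

Where on the path should the saddle point lie? The forecaster judged the step strongly exergonic, with two pi bonds, one of them weak, traded for two sigma bonds and a ring closure. It expected an early transition state, with both forming bonds still stretched relative to their final lengths.

How hard should the climb be? The forecaster thought the carbon-sulfur pi bond of partner B weak and easily distorted. It pictured partner A as a high-lying, reactive dipole. It concluded that the climb from the complex of the two partners should be an easy one.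

Now the saddle point itself, where the reacting atoms form a ring of five atoms. The new bond to sulfur comes to C1-S8 measuring 1.82 Å at the product end of the path, and the optimised structure has C1-S8 measuring 2.47 Å at the transition state. The forecast of 2.60 Å for C1-S8 is 0.13 Å longer than the calculated value and counts as a hit.

The ring's other new bond comes to N7-C2 measuring 1.46 Å at the product end of the path, and the optimised structure has N7-C2 measuring 2.07 Å at the transition state. The forecast of 2.15 Å for N7-C2 is 0.08 Å longer than the calculated value and counts as a hit.

How far have the bonds come at this point? By bond order is meant the Wiberg bond order in the IAO basis, by charge the IAO charge, at B3LYP-D3(BJ)/def2-SVP. The two new contacts show a C1-S8 bond order of 0.36 at the transition state and an N7-C2 bond order of 0.37. The bonds already present in the partners show a C1-N6 bond order of 1.36, an S8-C2 bond order of 1.50 and an N6-N7 bond order of 2.20. C1-S8 has covered 36% of the way to its product bond order, and N7-C2 has covered 37% of the way to its product bond order. On average the two forming bonds stand at 37% of their change in bond order. The blind forecast that the transition state would be early holds: the transition state is early. Along the path the bonds change in one stage.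

In which direction has charge moved by this point? Partner A has given up 0.16 e of charge at the transition state, and partner B has taken up 0.16 e of charge at the transition state. Among the frontier orbitals, the gap from the HOMO of partner B to the LUMO of partner A at B3LYP-D3(BJ)/def2-SVP, 5.1 eV, is smaller than the gap from the HOMO of partner A to the LUMO of partner B at B3LYP-D3(BJ)/def2-SVP, 6.1 eV.

What remains is the price of the step. What follows is free energy (harmonic, 1 M) at ωB97M-V/def2-TZVP on geometries from B3LYP-D3(BJ)/def2-SVP in the gas phase wherever nothing else is named, with each barrier counted from the complex of the two partners. The first cost is 20.2 kcal/mol of electronic energy to distort partner A into its transition-state shape at B3LYP-D3(BJ)/def2-SVP in the gas phase. The second cost is 18.3 kcal/mol of electronic energy to distort partner B into its transition-state shape at B3LYP-D3(BJ)/def2-SVP in the gas phase. Against these two stands an electronic interaction energy of -14.4 kcal/mol between the two distorted partners at the transition state at B3LYP-D3(BJ)/def2-SVP in the gas phase. The 20.2 kcal/mol of electronic energy to distort partner A, the 18.3 kcal/mol of electronic energy to distort partner B and the electronic interaction energy of -14.4 kcal/mol between them add up to the barrier of 24.1 kcal/mol in electronic energy above the separated molecules at B3LYP-D3(BJ)/def2-SVP in the gas phase.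

For the whole step the calculation gives a barrier in free energy (harmonic, 1 M) above the complex of the two partners at ωB97M-V/def2-TZVP//B3LYP-D3(BJ)/def2-SVP in the gas phase that comes to 35.5 kcal/mol. The blind forecast of 12.0 kcal/mol for the barrier in free energy (harmonic, 1 M) above the complex of the two partners at ωB97M-V/def2-TZVP//B3LYP-D3(BJ)/def2-SVP in the gas phase lies 23.5 kcal/mol under the calculated value.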